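`COC(OC)[C:7]1=[CH:1][CH2:2][S:6](=O)(=O)[CH2:10][CH:5]=[CH:3]1`

C2-S6 and C10-S6 are the two bonds that have to break in `COC(OC)[C:7]1=[CH:1][CH2:2][S:6](=O)(=O)[CH2:10][CH:5]=[CH:3]1>>COC(OC)/[C:7]([CH:1]=[CH2:2])=[CH:3]/[CH:5]=[CH2:10].O=[S:6]=O`, and no bond has to form between atoms that start apart. As drawn, from left to right, this step is a cheletropic loss of sulfur dioxide from a 2,7-dihydrothiepine 1,1-dioxide to a hexa-1,3,5-triene whose middle double bond is cis along the chain.

On the left stands `COC(OC)[C:7]1=[CH:1][CH2:2][S:6](=O)(=O)[CH2:10][CH:5]=[CH:3]1`, and it pays to walk round its ring with the labels in hand. Going round, you meet C7, C1, C2, S6, C10, C5 and C3, and C3 is joined back to C7: seven ring atoms. The ring has its carbon-carbon double bonds at C1-C7 and C3-C5. S6 carries two oxygens, each drawn double, and those oxygens stay on S6 from one side of the arrow to the other. The sulfur leaves with both of them as `O=S=O`, sulfur dioxide.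

The six carbons stay connected and open out into the chain of `[CH2:10]=[CH:5]/[CH:3]=[C:7](\[CH:1]=[CH2:2])C(OC)OC`, which runs C2, C1, C7, C3, C5, C10. Along that chain, C2-C1 rises to a double bond, C7-C3 rises to a double bond and C5-C10 rises to a double bond. C1-C7 drops to a single bond, and C3-C5 drops to a single bond. Count the carbon-carbon double bonds and you get two in the ring and three in the chain. C2 and C10 are the chain ends, each a methylene carbon in the ring and each a methylene end in the triene.

Now for what else is attached. C2 and C10 carry hydrogens and nothing else besides their bonds to the skeleton and to S6. C1, C3 and C5 carry one hydrogen each. The only substituent on the carbon skeleton is the dimethoxymethyl group on C7, a carbon with one hydrogen and two methoxy groups, which any synthetic chemist reads as a dimethyl acetal. It stays on C7 throughout, and in the product C7 is one carbon of the middle double bond. The two carbons that part from S6 differ as drawn in one respect: C1 alone stands between C2 and C7, while C5 and C3 stand between C10 and C7.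

Counted from the minimum at the reactant end of the path, the energies are electronic, at B3LYP-D3(BJ)/def2-SVP in the gas phase; how far a bond has come is measured by the share made of its change in Wiberg bond order from end to end of the path. The step has a barrier of 20.3 kcal/mol and a reaction energy of +12.4 kcal/mol. The saddle point has C2-S6 at 2.48 Å (bond order 0.21) and C10-S6 at 2.27 Å (bond order 0.32). There the two breaking bonds have come 65% of their way on the mean; in its class, 106 steps computed alike, the median is 64% and eight of ten lie between 59% and 67%: this step lies inside that span. Of these steps the half with a reaction energy of +12.3 kcal/mol or under has its saddle points at a median of 63%, the other half at 65%: 2 points apart, the less uphill half the less far along, but step by step the tie is weak (a correlation of +0.47 between reaction energy and progress; under +0.50): in this class the two halves do not part clearly; this step is of the more uphill half. Its class beside two others computed alike, in the order of their median reaction energies; each gives that median and the median of how far the bonds have come at the saddle points: a Diels-Alder reaction, 3,936 steps: -35.1 kcal/mol, 35%; a [4+2] cycloaddition of an alpha-oxoketene with a carbonyl compound to a 1,3-dioxin-4-one, 179 steps: -23.6 kcal/mol, 23%; this step's class, 106 steps: +12.3 kcal/mol, 64%. Eight of ten or more of the steps of this step's class keep within 5 points of its median; allow for as much on a next step of the class. On the same geometries the more reliable ωB97M-V/def2-TZVP gives this step a barrier of 37.1 kcal/mol and a reaction energy of +22.6 kcal/mol. At ωB97M-V/def2-TZVP the median reaction energy for this step's class would be about +22 kcal/mol in place of +12.3 kcal/mol.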